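`CC(=O)c1ccc([C:1](/[CH:2]=[CH:3]\[O:9][C:5](C)=O)=[O:6])cc1>>CC(=O)c1ccc(/[C:1](=[CH:2]/[CH:3]=[O:9])[O:6][C:5](C)=O)cc1`

`C[C:5](=O)[O:9]/[CH:3]=[CH:2]\[C:1](c1ccccn1)=[O:6]>>C[C:5](=O)[O:6]/[C:1](c1ccccn1)=[CH:2]\[CH:3]=[O:9]`

The two reactions drawn here belong to one class: read from left to right, each is a 1,5-shift of an acyl group between the two oxygens of an enol ester of a 1,3-dicarbonyl compound.

What stays the same in both reactions is the reacting chain: O6, C1, C2, C3 and O9 stand in a row, and the acyl carbon C5, which carries a methyl group and its own carbonyl oxygen, is bonded to O9. In the reactant of the 4-acetylphenyl member and in that of the 2-pyridyl member alike, C1 is a ketone carbon with O6 as its carbonyl oxygen, C2 and C3 are joined by a double bond, and C3 carries the ester oxygen O9. Both reactions carry C5 from one oxygen to the other: O6-C5 forms and O9-C5 breaks. Along the chain, C1-C2 rises to a double bond, C3-O9 rises to a double bond, O6-C1 drops to a single bond and C2-C3 drops to a single bond. The one group that is changed sits on C1, an atom that keeps its three neighbours and is bonded to O6, the oxygen that gains the bond to C5. In the 4-acetylphenyl member this group is a benzene ring, bonded to C1 through one ring carbon and bearing an acetyl group on the ring carbon opposite. In the 2-pyridyl member it is a pyridine ring, bonded to C1 through the ring carbon next to the ring nitrogen. No bond of either ring is drawn as forming or breaking. Each product is an enol ester at C1 and an aldehyde at C3.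

Two barriers that lie 1.0 kcal/mol or less apart count as too close to call; for either member a barrier is the height above the reactant at its lowest located minimum; each structure is the one optimised in the gas phase, with the solvent model added by a single-point calculation; the numbers compared are electronic energies at B3LYP-D3(BJ)/def2-SVP.

In the gas phase one finds a barrier of 13.3 kcal/mol for the 4-acetylphenyl member and of 14.4 kcal/mol for the 2-pyridyl member; between the two lies a gap of 1.1 kcal/mol, the 4-acetylphenyl member being the lower.

The 4-acetylphenyl member's barrier stands at 14.3 kcal/mol and the 2-pyridyl member's at 15.5 kcal/mol in a conductor-like polarizable continuum model of acetonitrile; between the two lies a gap of 1.2 kcal/mol, the 4-acetylphenyl member being the lower.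

The 4-acetylphenyl member's barrier moves by +1.0 kcal/mol from the gas phase to the conductor-like model of acetonitrile, the 2-pyridyl member's by +1.1 kcal/mol; the gap, the 2-pyridyl member's barrier less the 4-acetylphenyl member's, goes from +1.1 kcal/mol to +1.2 kcal/mol: a move of 0.1 kcal/mol.

Among 311 counted pairs that 235 reactions of the class form, by size, the median move is 0.5 kcal/mol for a barrier and 0.3 kcal/mol for a gap, and eight gaps of ten move by 0.8 kcal/mol or less; among the 175 pairs with a called gap in the gas phase the order is the same in the conductor-like model of acetonitrile for 149, the other way round for none and too close to call for 26; this pair is one of those counted.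

As for a further pair of this class, the estimate of the gap in the conductor-like model of acetonitrile is the gap in the gas phase, to within 0.8 kcal/mol in eight cases of ten; against a gap's 0.3 kcal/mol, a barrier's own median move is 0.5 kcal/mol: more, but not twice as much; how true the continuum model is lies outside these numbers.

The gap of this pair moves by 0.1 kcal/mol, which lies within the 0.8 kcal/mol that covers eight cases of ten; the 4-acetylphenyl member has the lower barrier in the gas phase and in the conductor-like model of acetonitrile alike: the order holds.

How often such an estimate holds was counted on some computed cases of the class; for further cases it may hold less often.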